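As drawn, `COC(=O)[C:5](C)=[N+:9]=[N-:4].CO[C:1]#[C:3]C>>COC(=O)[C@:5]1(C)[N:9]=[N:4][C:3](C)=[C:1]1OC` puts an ester group and a methyl group on C5, the carbon bonded to N9, with N4 at the end of that chain. On the other molecule, C1 bears a methoxy group and C3 a methyl group, and a triple bond joins these two carbons. As drawn, from left to right, this step is a 1,3-dipolar cycloaddition of a diazo compound to an alkyne.

In the product, C5-C1 and N4-C3 are new bonds, and they close a ring of five atoms: C5, N9, N4, C3 and C1. C5-N9 drops to a single bond, and C1-C3, drawn triple on the left, is drawn double on the right. In the ring, the ester and methyl groups remain on C5, next to C1 with its methoxy group, and the methyl group on C3 stands next to N4.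

The saddle point and the minima on both sides were optimised at B3LYP-D3(BJ)/def2-SVP, and every other level in this discussion is a single point on those geometries. At the saddle point the reacting atoms form a ring of five atoms, and the carbonyl group on C5 is s-trans. What stays open is numerical. How high is the barrier at each level? What reaction energy does each level assign? And how far does each single-point barrier lie from the barrier at the level of the geometry?

Throughout, energies are given in electronic energy at B3LYP-D3(BJ)/def2-SVP in the gas phase and a barrier is counted from the separated molecules, unless something else is named. The starting value for this saddle point is a barrier that comes to 14.1 kcal/mol above the separated molecules, in electronic energy at B3LYP-D3(BJ)/def2-SVP in the gas phase. The first single point returns a barrier that comes to 16.3 kcal/mol above the separated molecules, in electronic energy at M06-2X/6-31G(d)//B3LYP-D3(BJ)/def2-SVP in the gas phase. The second gives a barrier that comes to 20.2 kcal/mol above the separated molecules, in electronic energy at M06-2X/def2-TZVP//B3LYP-D3(BJ)/def2-SVP in the gas phase. From the third comes a barrier that comes to 14.0 kcal/mol above the separated molecules, in electronic energy at PBE0-D3(BJ)/def2-SVP//B3LYP-D3(BJ)/def2-SVP in the gas phase. The fourth single point yields a barrier that comes to 16.8 kcal/mol above the separated molecules, in electronic energy at PBE0-D3(BJ)/def2-TZVP//B3LYP-D3(BJ)/def2-SVP in the gas phase.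

Now the reaction energies, taken in the same sequence. The calculation assigns the step a reaction energy of -53.5 kcal/mol between the separate, relaxed molecules of the two sides, in electronic energy at B3LYP-D3(BJ)/def2-SVP in the gas phase. The first single point on the minima provides a reaction energy of -58.5 kcal/mol between the separate, relaxed molecules of the two sides, in electronic energy at M06-2X/6-31G(d)//B3LYP-D3(BJ)/def2-SVP in the gas phase. Next stands a reaction energy of -50.3 kcal/mol between the separate, relaxed molecules of the two sides, in electronic energy at M06-2X/def2-TZVP//B3LYP-D3(BJ)/def2-SVP in the gas phase. The third entry in the sequence is a reaction energy of -61.1 kcal/mol between the separate, relaxed molecules of the two sides, in electronic energy at PBE0-D3(BJ)/def2-SVP//B3LYP-D3(BJ)/def2-SVP in the gas phase. The sequence closes with a reaction energy of -57.0 kcal/mol between the separate, relaxed molecules of the two sides, in electronic energy at PBE0-D3(BJ)/def2-TZVP//B3LYP-D3(BJ)/def2-SVP in the gas phase.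

The barriers can now be set against the value at the level of the geometry, one single point at a time. Beginning with the first, from B3LYP-D3(BJ)/def2-SVP to M06-2X/6-31G(d)//B3LYP-D3(BJ)/def2-SVP the barrier, counted from the separated molecules, rises by 2.2 kcal/mol; both barriers are in electronic energy in the gas phase. For the second single point, from B3LYP-D3(BJ)/def2-SVP to M06-2X/def2-TZVP//B3LYP-D3(BJ)/def2-SVP the barrier, counted from the separated molecules, rises by 6.1 kcal/mol; both barriers are in electronic energy in the gas phase. Turning to the third, from B3LYP-D3(BJ)/def2-SVP to PBE0-D3(BJ)/def2-SVP//B3LYP-D3(BJ)/def2-SVP the barrier, counted from the separated molecules, moves by 0.1 kcal/mol: the two values count as about the same; both barriers are in electronic energy in the gas phase. For the fourth, from B3LYP-D3(BJ)/def2-SVP to PBE0-D3(BJ)/def2-TZVP//B3LYP-D3(BJ)/def2-SVP the barrier, counted from the separated molecules, rises by 2.7 kcal/mol; both barriers are in electronic energy in the gas phase.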